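Start with the bonds that have to be made and broken in `Clc1cccc(/[N:1]=[CH:6]/[O:4][c:2]2ccccc2)c1>>Clc1cccc([N:1]([CH:6]=[O:4])[c:2]2ccccc2)c1`: C2-N1 forms and C2-O4 breaks. What is C2? It is a carbon of the phenyl ring without chlorine: in the reactant it carries O4, and in the product it carries N1. So this ring changes its partner from oxygen to nitrogen, and its six carbons stay as they are.

Now look at what links those two atoms. In the reactant, O4 and N1 have no bond to each other. C6 stands between them, so the chain runs C2, O4, C6, N1. The phenyl group therefore ends up at the far end of a three-atom unit, with C6 in the middle.

What must happen at C6? In the reactant, C6-N1 is the double bond and O4-C6 is a single bond. In the product the two have swapped: O4-C6 rises to a double bond and C6-N1 drops to a single bond. And what stays put? The hydrogen stays on C6, and the chlorophenyl ring stays on N1, with its chlorine meta to N1.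

Count the bonds at N1 as a check. In the reactant it has a double bond to C6 and a single bond to the chlorophenyl ring. In the product it has three single bonds, to C6, to C2 and to the chlorophenyl ring. The imidate has become a formamide whose nitrogen bears two aryl rings. No atom is gained or lost, and neither side carries a formal charge.

How high is the saddle point for this shift?

Each number in a solvent rests on single points at the gas-phase geometries, in electronic energy at B3LYP-D3(BJ)/def2-SVP, and is set against the gas phase; the barrier is counted from the minimum at the reactant end of the path; up to 0.5 kcal/mol counts as about the same. The calculation finds a barrier of 44.7 kcal/mol in the gas phase. In the conductor-like model acetonitrile lowers the barrier by 1.1 kcal/mol and toluene lowers it by 0.6 kcal/mol. In SMD acetonitrile lowers the barrier by 1.4 kcal/mol and toluene lowers it by 0.8 kcal/mol. Which of the two continuum models is used, the conductor-like one or SMD, moves the barrier by no more than 0.5 kcal/mol for either solvent. Charges are IAO charges. The labelled atoms are N1, the nitrogen bearing the chlorophenyl ring, C6, the carbon bearing the hydrogen, O4, the oxygen on C6, and C2, the phenyl carbon that moves from O4 to N1: at them C2-N1 forms, C2-O4 breaks, O4-C6 rises to a double bond and C6-N1 drops to a single bond. Signs aside, the labelled atoms bear about as much charge at the transition state as at the reactant end of the path. Of every 100 steps computed alike whose labelled atoms bear about as much charge, signs aside, at the transition state, acetonitrile in the conductor-like model lowers the barrier in 46, leaves it about the same in 36 and raises it in 18: this step is one of the 46 with the lower barrier; in SMD acetonitrile lowers this step's barrier.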